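`CC(C)[C:2]1([S@@:6](C)=[O:8])CC[CH2:3]1`

Question: what bonds change on the two paths by which the sulfur group of this molecule can leave with a neighbouring hydrogen, and how do their transition states and barriers compare?

The molecule is `C[CH:7](C)[C:2]1([S@:6](C)=[O:8])CCC1`, and its ring has four carbons. One ring carbon, C2, bears two groups: an isopropyl group and the sulfur S6, which carries a methyl group and the oxygen O8. Two kinds of hydrogen stand next to C2. H7 sits on C7, the methine carbon of the isopropyl group. H3 sits on C3, a methylene carbon of the ring. Each path moves one of these hydrogens to O8, and each cuts the same bond to sulfur. The paths part at the carbon that gives up its hydrogen.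

The methine hydrogen path is drawn as `C[CH:7](C)[C:2]1([S@:6](C)=[O:8])CCC1>>C[C:7](C)=[C:2]1CCC1.C[S:6][OH:8]`. Here H7-C7 breaks, H7-O8 forms and C2-S6 breaks, while C7-C2 rises to a double bond and S6-O8 drops to a single bond. The methylene hydrogen path is drawn as `CC(C)[C:2]1([S@@:6](C)=[O:8])CC[CH2:3]1>>CC(C)[C:2]1=[CH:3]CC1.C[S:6][OH:8]`. Here H3-C3 breaks, H3-O8 forms and C2-S6 breaks, while C3-C2 rises to a double bond and S6-O8 drops to a single bond. The two drawings of the reactant are mirror images, but either enantiomer can take either path. The alkene `CC(C)=C1CCC1` has its double bond outside the four-membered ring, and the alkene `CC(C)C1=CCC1` has it inside. The same fragment, `CSO`, leaves on both paths.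

From the structures the forecaster reasoned that C7 with its two methyl groups would give up its hydrogen more readily than the ring methylene carbon. It expected that a double bond inside the four-membered ring would carry a penalty that a double bond outside the ring would largely avoid. The forecaster thought that these two effects would outweigh the pressure of the two methyl groups against the ring carbons. The forecaster expected that the methine hydrogen path would have the lower barrier.

Now the barriers. Unless the sentence names something else, read every energy as electronic energy at ωB97M-V/def2-TZVP on geometries from B3LYP-D3(BJ)/def2-SVP in the gas phase and every barrier as measured from the reactant at its lowest located minimum. The blind forecast that the methine hydrogen path would have the lower barrier does not hold: the barrier in electronic energy above the reactant at its lowest located minimum at ωB97M-V/def2-TZVP//B3LYP-D3(BJ)/def2-SVP in the gas phase on the methylene hydrogen path, 38.0 kcal/mol, and that on the methine hydrogen path, 37.4 kcal/mol, are about the same.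

Next come the transition states. Where does the moving hydrogen stand between its carbon and O8 on each path, and how long has the bond to sulfur become? The bond orders are of Wiberg's kind, in the IAO basis, at B3LYP-D3(BJ)/def2-SVP. The optimised structure for the isopropyl side shows 1.32 Å for H7-O8 and 1.29 Å for H7-C7 and 2.51 Å for C2-S6 at the transition state of the methine hydrogen path. At the transition state of the methine hydrogen path, H7-C7 and H7-O8 are about equally far along. Its counterpart on the ring side has 1.28 Å for H3-O8 and 1.32 Å for H3-C3 and 2.52 Å for C2-S6 at the transition state of the methylene hydrogen path. At the transition state of the methylene hydrogen path, H3-C3 and H3-O8 are about equally far along. Setting the two structures side by side, the transition state is central in both paths, and the two paths are about the same in the C2-S6 distance, the mean share of their change in bond order that the three forming and breaking bonds have made and the synchronicity, all at the transition state.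

Now the gap between the two barriers. The barrier in electronic energy above the reactant at its lowest located minimum at ωB97M-V/def2-TZVP//B3LYP-D3(BJ)/def2-SVP in the gas phase of the methine hydrogen path and that of the methylene hydrogen path lie 0.6 kcal/mol apart, which counts as about the same. The methine hydrogen path and the methylene hydrogen path lie too close to name a winner.

The two product sides come next: the reaction energy in electronic energy between the separate, relaxed molecules of the two sides at ωB97M-V/def2-TZVP//B3LYP-D3(BJ)/def2-SVP in the gas phase on the methine hydrogen path, 17.8 kcal/mol, is lower than that on the methylene hydrogen path, 22.2 kcal/mol.

A last comparison stands beside these: the barrier in electronic energy above the reactant at its lowest located minimum at B3LYP-D3(BJ)/def2-SVP in the gas phase on the methylene hydrogen path, 25.8 kcal/mol, and that on the methine hydrogen path, 25.0 kcal/mol, are about the same.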